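Notes to self, for rereading later. What the forecaster could see: the drawn structures, the bonds that change, the level of theory and the medium. What it could not see: any number from the calculation.

The step as drawn: `C[CH2:2][N:8]=O.N/[N:5]=[CH:7]/N>>C[CH2:2][N:5](N)[CH:7](N)[N:8]=O`. Partner A is `N/[CH:7]=[N:5]/N`, which bears N5 and C7, and partner B is `C[CH2:2][N:8]=O`, which bears C2 and N8. Reading the drawing, C2-N8 breaks, N8-C7 is a new bond, C2-N5 is a new bond, and C7-N5 drops to a single bond. The ethyl group thus moves from N8 to N5, and the nitroso nitrogen ends up on C7, which keeps its amino group. At the transition state the reacting atoms C2, N8, C7 and N5 form a ring of four atoms.

The forecaster reasoned that this was a four-centre transfer of the alkyl group across the carbon-nitrogen double bond, in one motion. It argued that a saturated carbon would have to pass between two nitrogens with a partial bond to each. The forecaster judged such a shift expensive, and it thought the nitroso group would help only a little. It concluded that the intrinsic cost of the shift would dominate the barrier. The forecaster expected C2-N8 to be clearly stretched because the migrating carbon should stand roughly midway between the two nitrogens. It also expected N8-C7 to stay some way from its final single-bond length because it judged N8 a weak nucleophile. With both partial bonds near the midpoint of their change, the transition state should sit centrally between complex and product.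

Now the calculation. The transition state has a single imaginary frequency of 507i cm-1, and the path runs in one stage.

Start with the bond that must go: the optimised structure has C2-N8 at 1.49 Å at the reactant end of the path and C2-N8 at 2.18 Å at the transition state. The forecast of 2.15 Å for C2-N8 came out 0.03 Å too short, which counts as a hit.

On the new bond to C7, the saddle point shows N8-C7 at 1.64 Å, with N8-C7 at 1.52 Å at the product end of the path. The blind forecast of 1.95 Å for N8-C7 at the transition state came out 0.31 Å too long.

The remaining contact, from C2 to N5, comes in with C2-N5 at 2.23 Å and C2-N5 at 1.47 Å at the product end of the path.

Bond orders are Wiberg bond orders in the IAO basis and charges are IAO charges, at B3LYP-D3(BJ)/def2-SVP. The saddle point carries N8-C7 with a bond order of 0.73 at the transition state, C2-N5 with a bond order of 0.36 and C2-N8 with a bond order of 0.37. The old double bond appears as C7-N5 with a bond order of 1.10. Counted as progress, N8-C7 stands at 79% of its change in bond order, while C2-N8 stands at 62% of its change in bond order. C2-N5 stands at 37% of its change in bond order. The three forming and breaking bonds have made 60% of their change in bond order on average. On where the saddle point sits along the path, the blind forecast that the transition state would be central holds: the transition state is central.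

A look at the orbitals of the two molecules: the gap from the HOMO of partner A to the LUMO of partner B at B3LYP-D3(BJ)/def2-SVP, 3.0 eV, is smaller than the gap from the HOMO of partner B to the LUMO of partner A at B3LYP-D3(BJ)/def2-SVP, 7.0 eV.

Now the energy of reaching this geometry. What follows is electronic energy at M06-2X/def2-TZVP on geometries from B3LYP-D3(BJ)/def2-SVP in the gas phase wherever nothing else is named, with each barrier counted from the complex of the two partners. Distortion comes in partner by partner: the electronic distortion energy of partner A at B3LYP-D3(BJ)/def2-SVP in the gas phase, 20.7 kcal/mol, is smaller than that of partner B, 37.2 kcal/mol. The 20.7 kcal/mol of electronic energy to distort partner A, the 37.2 kcal/mol of electronic energy to distort partner B and the electronic interaction energy of -15.0 kcal/mol between them add up to the barrier of 42.9 kcal/mol in electronic energy above the separated molecules at B3LYP-D3(BJ)/def2-SVP in the gas phase. Between the two ends of the path, the calculation has a 0.8 kcal/mol reaction energy in electronic energy between the minima at the two ends of the path at M06-2X/def2-TZVP//B3LYP-D3(BJ)/def2-SVP in the gas phase. The climb itself comes out as a 60.8 kcal/mol barrier in electronic energy above the complex of the two partners at M06-2X/def2-TZVP//B3LYP-D3(BJ)/def2-SVP in the gas phase. The blind forecast of 52.0 kcal/mol for the barrier in electronic energy above the complex of the two partners at M06-2X/def2-TZVP//B3LYP-D3(BJ)/def2-SVP in the gas phase came out 8.8 kcal/mol too low.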